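`C1CC1/[CH:6]=[CH:4]/[CH:7]=[CH2:2].C[C:8]([N+](=O)[O-])=[CH2:5]`

Groups first. A cyclopropyl group sits on C6, one end of the four-carbon chain C6, C4, C7, C2, and C2 at the other end is a methylene end. In the second molecule, C8 carries both a methyl group and a nitro group, and its neighbour C5 is a methylene end. The reaction as drawn: `C1CC1/[CH:6]=[CH:4]/[CH:7]=[CH2:2].C[C:8]([N+](=O)[O-])=[CH2:5]>>C[C@:8]1([N+](=O)[O-])[CH2:2][CH:7]=[CH:4][C@H:6](C2CC2)[CH2:5]1`. As drawn, from left to right, this step is a Diels-Alder reaction.

Reading the two sides: C2-C8 forms and C6-C5 forms, and the product `C[C@:8]1([N+](=O)[O-])[CH2:2][CH:7]=[CH:4][C@H:6](C2CC2)[CH2:5]1` holds a six-membered carbon ring. C8-C5 drops to a single bond, C2-C7 drops to a single bond, C4-C6 drops to a single bond, and C7-C4 rises to a double bond. The transition state is exo, with the reacting atoms in a ring of six atoms. The saddle point and the minima on both sides were optimised at B3LYP-D3(BJ)/def2-SVP; every other level here is a single point on those geometries.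

How high is the barrier, and how far does the number differ from level to level? What happens to the reaction energy across the same levels?

Unless something else is named, barriers are counted from the separated molecules and given in electronic energy, in the gas phase, at B3LYP-D3(BJ)/def2-SVP. Start with the level of the geometries: the step carries a 10.5 kcal/mol barrier above the separated molecules, in electronic energy at B3LYP-D3(BJ)/def2-SVP in the gas phase. For the whole step the calculation finds a reaction energy that comes to -45.6 kcal/mol between the separate, relaxed molecules of the two sides, in electronic energy at B3LYP-D3(BJ)/def2-SVP in the gas phase.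

Now the single points, beginning with the two levels that share a basis set. The first of this pair brings a 21.4 kcal/mol barrier above the separated molecules, in electronic energy at B3LYP/6-31G(d)//B3LYP-D3(BJ)/def2-SVP in the gas phase. The step then has a reaction energy that comes to -34.5 kcal/mol between the separate, relaxed molecules of the two sides, in electronic energy at B3LYP/6-31G(d)//B3LYP-D3(BJ)/def2-SVP in the gas phase. From B3LYP-D3(BJ)/def2-SVP to B3LYP/6-31G(d)//B3LYP-D3(BJ)/def2-SVP the barrier, counted from the separated molecules, rises by 10.9 kcal/mol; both barriers are in electronic energy in the gas phase.

Keep the basis set and change the functional. This second level brings a 12.3 kcal/mol barrier above the separated molecules, in electronic energy at M06-2X/6-31G(d)//B3LYP-D3(BJ)/def2-SVP in the gas phase. Its result for the whole step is a reaction energy that comes to -51.8 kcal/mol between the separate, relaxed molecules of the two sides, in electronic energy at M06-2X/6-31G(d)//B3LYP-D3(BJ)/def2-SVP in the gas phase. From B3LYP-D3(BJ)/def2-SVP to M06-2X/6-31G(d)//B3LYP-D3(BJ)/def2-SVP the barrier, counted from the separated molecules, rises by 1.8 kcal/mol; both barriers are in electronic energy in the gas phase.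

One level remains, with a functional and a basis set of its own. It brings a 17.1 kcal/mol barrier above the separated molecules, in electronic energy at ωB97M-V/def2-TZVP//B3LYP-D3(BJ)/def2-SVP in the gas phase. The whole step there has a reaction energy that comes to -48.1 kcal/mol between the separate, relaxed molecules of the two sides, in electronic energy at ωB97M-V/def2-TZVP//B3LYP-D3(BJ)/def2-SVP in the gas phase. From B3LYP-D3(BJ)/def2-SVP to ωB97M-V/def2-TZVP//B3LYP-D3(BJ)/def2-SVP the barrier, counted from the separated molecules, rises by 6.6 kcal/mol; both barriers are in electronic energy in the gas phase.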